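The reactant `O=[CH:4][CH2:1][C@H:7]1CO1` holds two groups, an aldehyde and an epoxide, joined through a single methylene carbon, C1. On one side of C1 stands C4, the aldehyde carbon, bearing the carbonyl oxygen and one hydrogen; on the other stands C7, a carbon of the three-membered epoxide ring, bearing H7 and drawn as a stereocentre. The step as drawn is `O=[CH:4][CH2:1][C@H:7]1CO1>>C1O[C:7]1=[CH2:1].O=[CH2:4]`. In this step, as in every member of its class, a carbon-hydrogen bond forms, a carbon-carbon bond breaks, a carbon-hydrogen bond breaks and a carbon-carbon single bond becomes a double bond; the members are steps that start from one molecule, all from two public data sets and recomputed here. The class takes in which changing bonds share an atom and leaves out all else in a structure; in size the members go up to 10 non-hydrogen atoms. One molecule gives two molecules. H7 is the atom that changes partners: C7-H7 breaks and C4-H7 forms, and C4-C1 breaks in the same step, which severs the aldehyde carbon from the chain. At the saddle point the reacting atoms C4, C1, C7 and H7 form a ring of four atoms. Of the two products, `[CH2:4]=O` is formaldehyde, in which C4 now bears the former H7 as its second hydrogen. In the other, `[CH2:1]=[C:7]1CO1`, C1-C7 rises to a double bond, which makes C1 a terminal methylene group and leaves C7, still a member of the epoxide ring, with no hydrogen and no longer a stereocentre. Geometries from B3LYP-D3(BJ)/def2-SVP; on them electronic energies in the gas phase, barriers from the minimum at the reactant end of the path. The barrier of this step: 84.5 kcal/mol at M06-2X/def2-TZVP; 84.0 kcal/mol at ωB97M-V/def2-TZVP; the move, -0.5 kcal/mol. Among the 309 steps of its class computed alike the median move is +0.2 kcal/mol; between -1.6 kcal/mol and +1.3 kcal/mol lie eight of ten: this step lies inside that span. A small median move, +0.2 kcal/mol: the allowance is what to mind; take the barrier at M06-2X/def2-TZVP of a next step computed alike and add the median of its class; the barrier at ωB97M-V/def2-TZVP should lie within 1.8 kcal/mol of that: in the class itself that held for eight of ten or more of the steps. Left as it stands, this step's 84.5 kcal/mol at M06-2X/def2-TZVP lies 0.5 kcal/mol from its barrier at ωB97M-V/def2-TZVP; the sum with the median, 84.7 kcal/mol, is 0.7 kcal/mol off, within the allowance; for this one step adding the median widens the miss. This step is itself among the 309 steps counted.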